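Question: how high is the barrier when `[CH2:3]=[CH:7]/[CH:5]=[CH:6]/C(F)(F)F` and `CO/[CH:1]=[CH:2]/C#N` close to `CO[C@H]1CC=C[C@H](C(F)(F)F)[C@@H]1C#N`, and what does the transition state look like?

The forecaster could see the drawn structures, the list of bonds that change, and the level and medium asked for. It could see no energy, no length and no bond order from the calculation. To fix the names, partner A is `[CH2:3]=[CH:7]/[CH:5]=[CH:6]/C(F)(F)F`, which bears C3, C5, C6 and C7, and partner B is `CO/[CH:1]=[CH:2]/C#N`, which bears C1 and C2. As drawn, the trifluoromethyl group stands on C6, the methoxy group on C1 and the cyano group on C2, while C3 is a plain methylene end. C3-C1 forms and C6-C2 forms, so a six-membered carbon ring closes. The labelled reaction is `FC(F)(F)/[CH:6]=[CH:5]/[CH:7]=[CH2:3].CO/[CH:1]=[CH:2]/C#N>>CO[C@H:1]1[CH2:3][CH:7]=[CH:5][C@H:6](C(F)(F)F)[C@@H:2]1C#N`.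

The forecaster reasoned that the trifluoromethyl group would drain electron density from its four-carbon chain and make it a weaker donor. It reasoned that the methoxy group would feed density toward the cyano group and so damp the pull of the two-carbon molecule. The forecaster concluded that neither molecule would be strongly activated toward the other, so the barrier should exceed that of a typical activated pairing. On the lengths, the forecaster thought that C3 would be the more nucleophilic chain end and C1 the more electrophilic alkene carbon, so C3-C1 should be the shorter of the new bonds. C6-C2 was expected to stay longer, since the forecaster thought its two substituted carbons would feel a weaker electronic pull. The forecaster judged that the ring closure would release only a moderate amount of energy against such a barrier, so the transition state should be central.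

Now the geometry of the endo saddle point, where the reacting atoms form a ring of six. The optimised structure has a C3-C1 distance of 2.14 Å at the transition state. The forecast of 2.15 Å for C3-C1 is 0.01 Å longer than the calculated value and counts as a hit. The other new bond appears with a C6-C2 distance of 2.24 Å. For this second contact, the forecast of 2.40 Å for C6-C2 is 0.16 Å longer than the calculated value.

How far have the bonds come? For what follows, the bond orders are of Wiberg's kind, in the IAO basis and the charges are IAO charges, at B3LYP-D3(BJ)/def2-SVP. By this count, C3-C1 has made 43% of its change in bond order at the transition state, and C6-C2 has made 38% of its change in bond order. On the position along the path, the blind forecast that the transition state would be central holds: the transition state is central.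

The height remains. By convention, the level is PBE0-D3(BJ)/def2-TZVP//B3LYP-D3(BJ)/def2-SVP in the gas phase and the energies are given in enthalpy, unless something else is named; a barrier is counted from the separated molecules. The calculation finds a barrier in enthalpy above the separated molecules at PBE0-D3(BJ)/def2-TZVP//B3LYP-D3(BJ)/def2-SVP in the gas phase that comes to 23.3 kcal/mol. The blind forecast of 27.0 kcal/mol for the barrier in enthalpy above the separated molecules at PBE0-D3(BJ)/def2-TZVP//B3LYP-D3(BJ)/def2-SVP in the gas phase lies 3.7 kcal/mol over the calculated value.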